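`[H]/[N:3]=[C:5](\C=C)[CH:1]([C:7]#C)[NH2:8]`

Start with two neighbouring carbons in an open chain. C5 carries a vinyl group and a double bond to the imine nitrogen N3, which has one hydrogen of its own. C1 carries one hydrogen, an ethynyl group attached through C7, and the amino nitrogen N8, which has two hydrogens, one of them H8. The step as drawn is `[H]/[N:3]=[C:5](\C=C)[CH:1]([C:7]#C)[NH2:8]>>[H]/[N:8]=[CH:1]/[C:5](C=C)([C:7]#C)[NH2:3]`. The steps of its class are taken from two public data sets and computed anew: those in which the same pattern of bonds between the same elements forms, breaks and changes in order.

So the starting material has an imine on one carbon and a free amino group on the carbon next door, with an alkyne and an alkene as the other carbon substituents. Neither molecule has a ring, and neither has a formal charge anywhere. The two sides are isomers: the same atoms, connected differently.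

Two bonds break and two form. C1-C7 breaks and C5-C7 forms, which takes the ethynyl group from C1 across to C5. N8-H8 breaks and N3-H8 forms, which hands H8 from one nitrogen to the other. C5-N3 drops to a single bond, and C1-N8 rises to a double bond. The triple bond of the ethynyl group and the double bond of the vinyl group are drawn unchanged on both sides, and the vinyl group stays on C5.

At the saddle point the reacting atoms form a ring of six atoms.

What is new in the product is a saturated carbon with no hydrogen on it: C5 now bears the vinyl group, the ethynyl group, an amino group and the new imine carbon C1.

Counted from the minimum at the reactant end of the path: electronic energies, gas phase, geometries from B3LYP-D3(BJ)/def2-SVP throughout. At B3LYP/def2-SVP this step's barrier is 51.5 kcal/mol, at B3LYP-D3(BJ)/def2-SVP 51.5 kcal/mol: a move by 0.0 kcal/mol. Eight of ten of the 42 steps of its class computed alike show a move between -2.1 kcal/mol and +0.1 kcal/mol, with a median of -0.8 kcal/mol: this step lies inside that span. A next step of this class computed alike: its barrier at B3LYP/def2-SVP plus the class's median, give or take 1.3 kcal/mol, is what to expect at B3LYP-D3(BJ)/def2-SVP: it held in eight of ten or more of these steps. For this step too the sum came within the allowance: 50.7 kcal/mol, 0.8 kcal/mol from its barrier at B3LYP-D3(BJ)/def2-SVP; with nothing added the two barriers lie 0.0 kcal/mol apart; this step is itself among the 42 steps counted.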